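`CC[C:3](C)=[N+:4]=[N-:2].CCO[C:8]#[CH:5]>>CCO[C:8]1=[CH:5][C@@:3](C)(CC)[N:4]=[N:2]1`

`CC[C:3](C)=[N+:4]=[N-:2].C[C:8]#[CH:5]>>CC[C@@:3]1(C)[N:4]=[N:2][C:8](C)=[CH:5]1`

Read from left to right, both reactions drawn here are of one class: each is a 1,3-dipolar cycloaddition of a diazo compound to an alkyne.

The ethoxy member and the methyl member share one diazo compound, `CC[C:3](C)=[N+:4]=[N-:2]`: C3 carries a methyl and an ethyl group and is joined to N4, and N4 is joined to the end nitrogen N2. Each member also uses a terminal alkyne, with one hydrogen on C5 and a triple bond between C5 and C8. In both, two bonds form, C3-C5 and N2-C8, and no bond breaks as drawn. C3-N4 is double in the diazo compound and single in the product, and C5-C8 is triple in the alkyne and double in the product. The one change is the group on C8. In the ethoxy member the alkyne is `[CH:5]#[C:8]OCC`, with C8 bonded to the oxygen of the ethoxy group. In the methyl member it is propyne, `[CH:5]#[C:8]C`, with C8 bonded to the methyl group. Either way the group sits directly on an atom that gains a bond, N2-C8. The products, `CCO[C:8]1=[CH:5][C@@:3](C)(CC)[N:4]=[N:2]1` and `CC[C@:3]1(C)[CH:5]=[C:8](C)[N:2]=[N:4]1`, each contain a ring of five atoms, C3, N4, N2, C8 and C5, with C3 still carrying its methyl and ethyl groups.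

Both kinds of energy are asked on one set of geometries, optimised at B3LYP-D3(BJ)/def2-SVP, with the harmonic frequencies from there; all barriers here come from one level, B3LYP-D3(BJ)/def2-SVP, in the gas phase; at 1.0 kcal/mol or less a gap counts as too close to call; the two barriers have one kind of zero: the separated molecules; the free energies are for 298.15 K, each molecule taken as an ideal gas at 1 atm; at the saddle point the two molecules move as one: of two molecules' translation and rotation only one molecule's is left, and the free energy counts that loss where the electronic energy does not.

In electronic energy the barrier is 8.4 kcal/mol for the ethoxy member and 10.3 kcal/mol for the methyl member: the two lie 1.9 kcal/mol apart, and the ethoxy member has the lower barrier.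

In free energy, the ethoxy member has a barrier of 22.3 kcal/mol and the methyl member one of 23.0 kcal/mol: 0.7 kcal/mol apart, and so too close to call.

With the change of the kind of energy the ethoxy member's barrier moves by +13.9 kcal/mol and the methyl member's by +12.7 kcal/mol: the gap (the methyl member's barrier less the ethoxy member's) goes from +1.9 kcal/mol to +0.7 kcal/mol and so moves by 1.2 kcal/mol.

With 327 pairs of 313 reactions of this class counted, a single barrier moves by a median of 12.8 kcal/mol, the gap of a pair by a median of 0.6 kcal/mol, signs left aside; eight of ten gaps keep within 1.1 kcal/mol; the order that is called in electronic energy, in 226 pairs, stands in free energy in 196, is turned round in none and is too close to call in 30; the count holds this pair too.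

With a further pair of the class in view, the gap in free energy is usually found within 1.1 kcal/mol of the gap in electronic energy; a single barrier is another matter: its median move, 12.8 kcal/mol, is at least twice the gap's, 0.6 kcal/mol; the 1.1 kcal/mol comes from the spread of the gaps' moves and holds nothing of the error of the harmonic treatment.

Worked on this pair: a move of 1.2 kcal/mol, beyond the 1.1 kcal/mol that eight of ten keep; the pair's order, called in electronic energy, comes too close to call in free energy.

How often such an estimate holds was counted on some computed cases of the class; for further cases it may hold less often.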